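`C=C/C=C/[c:1]1o[cH:6][cH:9][cH:8]1.CC(=O)OC[CH:4]=[O:3]`

The ring of atoms in which the bonds change runs through C1, C8, C9, C6, O3 and C4 in this step: `C=C/C=C/[c:1]1o[cH:6][cH:9][cH:8]1.CC(=O)OC[CH:4]=[O:3]>>C=C/C=C/[C@@:1]12O[C@@H:6]([CH:9]=[CH:8]1)[O:3][C@H:4]2COC(C)=O`. As drawn, from left to right, this step is a hetero-Diels-Alder reaction of a diene with a heterodienophile. At the saddle point these six reacting atoms form the ring, and the transition state is endo, with the acetoxymethyl group as the reference group.

In `C=C/C=C/[c:1]1[cH:8][cH:9][cH:6]o1`, C1 and C6 are the two ring carbons bonded to the ring oxygen, with C8 and C9 standing between them; C1 carries the butadienyl chain and C6 carries a hydrogen. The partner `CC(=O)OC[CH:4]=[O:3]` is an aldehyde, whose C4 carries the acetoxymethyl group and is double-bonded to O3. Two bonds form, C1-C4 and C6-O3. C4-O3 drops to a single bond, C1-C8 and C9-C6 each drop to a single bond, and C8-C9 rises to a double bond. In the product `C=C/C=C/[C@@:1]12[CH:8]=[CH:9][C@@H:6]([O:3][C@H:4]1COC(C)=O)O2`, C1 and C6 are then linked by three routes: the ring oxygen, the C8-C9 unit and the C4-O3 unit.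

The saddle point and the minima on both sides were optimised at B3LYP-D3(BJ)/def2-SVP in the gas phase; each other level is a single point on those structures. How high is the barrier at the geometry's own level? What does each other level give for this one saddle point, and what for the reaction energy? How far does each barrier stand from the geometry's own value?

What follows is electronic energy at B3LYP-D3(BJ)/def2-SVP in the gas phase, with each barrier counted from the separated molecules, wherever nothing else is named. The optimised structures carry a barrier of 22.5 kcal/mol at B3LYP-D3(BJ)/def2-SVP in the gas phase, in electronic energy, above the separated molecules. Three other levels come next, on the same structures. The calculation gives a barrier of 32.3 kcal/mol at B3LYP/def2-SVP//B3LYP-D3(BJ)/def2-SVP in the gas phase, in electronic energy, above the separated molecules. A change of basis set brings a barrier of 21.0 kcal/mol at B3LYP-D3(BJ)/6-31G(d)//B3LYP-D3(BJ)/def2-SVP in the gas phase, in electronic energy, above the separated molecules. Functional and basis set both differ in the last of the four, which yields a barrier of 21.9 kcal/mol at PBE0-D3(BJ)/def2-TZVP//B3LYP-D3(BJ)/def2-SVP in the gas phase, in electronic energy, above the separated molecules.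

The two sides of the step come next. The optimised minima carry a reaction energy of 8.7 kcal/mol at B3LYP-D3(BJ)/def2-SVP in the gas phase, in electronic energy, between the separate, relaxed molecules of the two sides. Single points on them return a reaction energy of 18.1 kcal/mol at B3LYP/def2-SVP//B3LYP-D3(BJ)/def2-SVP in the gas phase, in electronic energy, between the separate, relaxed molecules of the two sides. The change of basis set brings a reaction energy of 6.6 kcal/mol at B3LYP-D3(BJ)/6-31G(d)//B3LYP-D3(BJ)/def2-SVP in the gas phase, in electronic energy, between the separate, relaxed molecules of the two sides. The last of the four yields a reaction energy of 4.8 kcal/mol at PBE0-D3(BJ)/def2-TZVP//B3LYP-D3(BJ)/def2-SVP in the gas phase, in electronic energy, between the separate, relaxed molecules of the two sides.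

Now the distance of each barrier from the geometry's own value, beginning with the dispersion term. Here, at B3LYP-D3(BJ)/def2-SVP, in electronic energy, the D3(BJ) dispersion term lowers the barrier, counted from the separated molecules, by 9.8 kcal/mol. For the change of basis set, from B3LYP-D3(BJ)/def2-SVP to B3LYP-D3(BJ)/6-31G(d)//B3LYP-D3(BJ)/def2-SVP the barrier, counted from the separated molecules, falls by 1.5 kcal/mol; both barriers are in electronic energy in the gas phase. For the last of the four, from B3LYP-D3(BJ)/def2-SVP to PBE0-D3(BJ)/def2-TZVP//B3LYP-D3(BJ)/def2-SVP the barrier, counted from the separated molecules, moves by 0.6 kcal/mol: the two values count as about the same; both barriers are in electronic energy in the gas phase.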